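The forecaster's first thought on seeing `C=C(C)C(C)O` next to `C=O` was that a whole methyl group would have to change hands. The forecaster reasoned that a methyl carbon has nothing round and easy to offer for bridging two carbons. It reasoned that this carbon would sit between its old and its new partner with two long, weak partial bonds, and that such an arrangement should cost a great deal of energy. The forecaster thought some relief would come from the alkene next to the new carbonyl group of the product, and it thought the small, polarised aldehyde should make a willing partner. The barrier was expected to remain a stiff one all the same. The forecaster judged the trade of one alcohol and one aldehyde for another alcohol and another aldehyde to be about even in energy. From that it inferred that bond making and bond breaking should be balanced at the transition state, with the new carbon-carbon contact expected to be long. The hydroxyl hydrogen was expected to be shared almost evenly between the two oxygens, and the forecaster pictured a central transition state.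

The drawn structures say what has to change. In `C=C(C)[CH:6]([OH:2])[CH3:4]` the methyl carbon C4 hangs on the carbinol carbon C6, and H2 sits on O2. In the products `C=C(C)[CH:6]=[O:2]` and `[OH:5][CH2:7][CH3:4]` the methyl carbon is attached to C7 and the hydrogen to O5. C7-C4 forms and O5-H2 forms. C4-C6 breaks and H2-O2 breaks. C6-O2 rises to a double bond, and C7-O5 drops to a single bond. The reacting atoms make a ring of six at the transition state.

The RGD1 data set reports no path followed from this saddle point at a DFT level; it assigned the saddle point to this reaction with a trained classifier. The saddle point and the energies are the set's: electronic energies at B3LYP-D3/TZVP in the gas phase, each side as the set optimised it, each molecule on its own. Ours, at B3LYP-D3(BJ)/def2-SVP on the set's geometries, are the bond orders (Wiberg, IAO basis) and the IAO charges.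

The carbon-carbon contact that is being made comes out with a C7-C4 distance of 2.18 Å at the transition state. On this distance, the forecast of 2.15 Å for C7-C4 is 0.03 Å shorter than the calculated value and counts as a hit. The bond that lets the methyl group go shows a C4-C6 distance of 2.31 Å. For the hydrogen, the optimised structure has an H2-O2 distance of 1.12 Å and an O5-H2 distance of 1.27 Å. The forecast of 1.20 Å for H2-O2 is 0.08 Å longer than the calculated value and counts as a hit.

Bond orders tell how much of each bond is present at the saddle point. For the two breaking bonds, the bond order of H2-O2 at the transition state, 0.51, is larger than that of C4-C6, 0.38. For the two forming bonds, the bond order of C7-C4 at the transition state, 0.43, is larger than that of O5-H2, 0.36. The two carbon-oxygen bonds of the ring carry a bond order of 1.37 for C6-O2 at the transition state and a bond order of 1.47 for C7-O5. Expressed as shares, C4-C6 stands at 62% of its change in bond order, and C7-C4 stands at 43% of its change in bond order. Within the pair at the methyl carbon, at the transition state, C4-C6 is further along than C7-C4. Over the whole set, on average the four forming and breaking bonds stand at 47% of their change in bond order at the transition state. The same analysis returns a synchronicity of 0.89 at the transition state. As to where the saddle point lies between the two sides, the blind forecast that the transition state would be central holds: the transition state is central.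

Now the energies. The balance of the exchange is a reaction energy that comes to -11.0 kcal/mol. At this level, the exchange is more downhill than the roughly even trade that the forecaster expected. For the way back the data set has a reverse barrier above the separate products that comes to 65.9 kcal/mol. In the forward direction the calculation finds a 54.9 kcal/mol barrier above the separate reactants. Regarding that height, the blind forecast of 55.0 kcal/mol for the barrier lies 0.1 kcal/mol over the calculated value and counts as a hit. A second calculation, at the more reliable ωB97M-V/def2-TZVP//B3LYP-D3(BJ)/def2-SVP and with each molecule at its lowest located minimum, gives this step a forward barrier of 62.1 kcal/mol.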